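Study notes for later. `O=[C:7]1[CH2:2][C@@H:6](c2ccccn2)[O:5]1>>O=[C:7]=[O:5].c1ccc([CH:6]=[CH2:2])nc1` and `CCC[C@H:6]1[CH2:2][C:7](=O)[O:5]1>>CCC[CH:6]=[CH2:2].O=[C:7]=[O:5]`. One class holds both reactions shown: taken from left to right as drawn, either one is a loss of carbon dioxide from a beta-lactone ([2+2] cycloreversion to an alkene).

Same in both members: the left-hand side is one molecule with a four-membered ring of three carbons and one oxygen, and the right-hand side is two molecules, one of them carbon dioxide. Ring atoms in order: C7, C2, C6, O5, and O5 is bonded back to C7. C7 carries the carbonyl oxygen outside the ring, C2 is a methylene, and C6 holds one hydrogen plus the varied group. Reading across the arrow, C2-C7 and C6-O5 break, and the ring is gone. C2-C6 and O5-C7, single on the left, are double on the right. So C7 ends up in carbon dioxide, bonded to O5 and the carbonyl oxygen, while C6 and C2 make up the alkene, with C2 as its methylene end.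

Now the one change. In the 2-pyridyl member the group on C6 is a pyridine ring, attached through the ring carbon next to its nitrogen. In the propyl member it is a straight chain of three carbons, attached through a chain end. On the left-hand side the group stands directly on C6, a ring atom whose bonds change; on the right-hand side it stands on C6 again, now a carbon of the C2-C6 double bond.

What is compared throughout is the electronic reaction energy in the gas phase; reaction energies are ranked with their signs, the more negative being the lower, and not ranked at 1.0 kcal/mol or less apart; a reaction energy is, for both members, the difference between the separate, relaxed molecules of the two sides, left-hand side subtracted from right-hand side; the structures of reactants and products were optimised once, at B3LYP-D3(BJ)/def2-SVP, and both levels use them. The 2-pyridyl member has a reaction energy of -11.3 kcal/mol at B3LYP-D3(BJ)/def2-SVP, the propyl member one of -6.9 kcal/mol, so that the 2-pyridyl member lies 4.4 kcal/mol lower. At B3LYP-D3(BJ)/def2-TZVP the 2-pyridyl member shows a reaction energy of -16.1 kcal/mol, the propyl member one of -12.1 kcal/mol: the 2-pyridyl member is lower in reaction energy by 4.0 kcal/mol. The difference, the propyl member's reaction energy less the 2-pyridyl member's, is what a formal exchange would cost or give: the propyl member's reaction forwards together with the 2-pyridyl member's backwards. On going from B3LYP-D3(BJ)/def2-SVP to B3LYP-D3(BJ)/def2-TZVP the reaction energy of the 2-pyridyl member shifts by -4.8 kcal/mol, the one of the propyl member by -5.2 kcal/mol; that takes the difference from +4.4 kcal/mol to +4.0 kcal/mol: a change of 0.4 kcal/mol. The count for this class covers 196 pairs built from 106 reactions: this change of level shifts a reaction energy by 5.7 kcal/mol and the difference within a pair by 0.3 kcal/mol, median sizes; in eight pairs out of ten the difference changes by at most 0.6 kcal/mol; a lower member is named at B3LYP-D3(BJ)/def2-SVP in 140 pairs; at B3LYP-D3(BJ)/def2-TZVP that member stays lower in 133, gives way in none, and the call is too close in 7; this pair was itself counted for the class. For a pair of the class that was not counted, the difference at B3LYP-D3(BJ)/def2-TZVP can be put equal to the one at B3LYP-D3(BJ)/def2-SVP, a rule that is off by 0.6 kcal/mol or less eight times out of ten; the ranking is kept in 133 of 140 ranked pairs; single reaction energies are shifted at least twice as much, 5.7 kcal/mol against 0.3 kcal/mol in the median; the accuracy of either level is not what these counts test. This pair: a change of 0.4 kcal/mol in the difference, within the 0.6 kcal/mol that covers eight pairs in ten; and the 2-pyridyl member keeps the lower reaction energy from B3LYP-D3(BJ)/def2-SVP to B3LYP-D3(BJ)/def2-TZVP.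

How often such an estimate holds was counted on some computed cases of the class; for further cases it may hold less often.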